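`Clc1ccc([C:2]#[N+:3][S-:6])cc1.C[C:8]#[CH:7]>>C[c:8]1[c:2](-c2ccc(Cl)cc2)[n:3][s:6][cH:7]1`

`Clc1ccc([C:2]#[N+:3][S-:6])cc1.c1coc([C:8]#[CH:7])c1>>Clc1ccc(-[c:2]2[n:3][s:6][cH:7][c:8]2-c2ccco2)cc1`

The pair shown is made of two reactions of a single class: from left to right as drawn, a 1,3-dipolar cycloaddition of a nitrile sulfide to an alkyne each time.

The methyl member and the 2-furyl member differ in one group: the substituent on C8 of the alkyne is a methyl group in the methyl member and a 2-furyl group in the 2-furyl member. The left-hand side of each reaction holds two separate molecules. One is the nitrile sulfide, a chain of C2, N3 and S6 with a triple bond C2-N3, a formal positive charge on N3 and a formal negative charge on S6; C2 bears a chlorophenyl group. The other is a terminal alkyne with a triple bond C8-C7, and the hydrogen of its terminus sits on C7. The right-hand side of each reaction holds one molecule, built on a five-membered ring of C2, N3, S6, C7 and C8 that carries no formal charges. This side has two bonds that the left-hand side lacks: the carbon-carbon bond C2-C8 and the sulfur-carbon bond S6-C7. Each of them closes part of the ring. The two triple bonds are gone: C2-N3 and C8-C7 stand on the right-hand side as ring bonds between the same atoms. The changed group sits directly on an atom whose bonds change. On the left-hand side it is attached to the alkyne carbon C8; on the right-hand side it is attached to the ring carbon C8, which is joined to C2 by the new bond.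

Lower means more negative or less positive, and a lower member is named only where the two differ by more than 1.0 kcal/mol; reactants and products keep the structures optimised at B3LYP-D3(BJ)/def2-SVP, where their harmonic frequencies are computed as well; either member's reaction energy is a difference between the separate, relaxed molecules of the two sides: right-hand side less left-hand side; the four reaction energies are computed at B3LYP-D3(BJ)/def2-SVP for the gas phase; zero-point correction means adding, for each molecule, the energy that its harmonic vibrations keep at absolute zero. For the reaction energy in electronic energy the calculation returns -77.2 kcal/mol for the methyl member and -79.4 kcal/mol for the 2-furyl member; the two differ by 2.2 kcal/mol, with the 2-furyl member the lower. The reaction energies in the zero-point-corrected energy are -72.7 kcal/mol (the methyl member) and -75.4 kcal/mol (the 2-furyl member); the difference comes to 2.7 kcal/mol, and the lower value belongs to the 2-furyl member. The 2-furyl member's reaction energy less the methyl member's equals the energy of an exchange on paper, in which the 2-furyl member's reaction runs forwards and the methyl member's backwards. The shifts from electronic energy to the zero-point-corrected energy are +4.5 kcal/mol (the methyl member) and +4.0 kcal/mol (the 2-furyl member): the difference goes from -2.2 kcal/mol to -2.7 kcal/mol, a change of 0.5 kcal/mol. Within the class (363 counted pairs from 281 reactions), one reaction energy shifts by 4.0 kcal/mol and a pair's difference by 0.1 kcal/mol (median sizes); in eight pairs out of ten the difference changes by 0.3 kcal/mol at most; for the 186 pairs that can be ranked in electronic energy, the ranking in the zero-point-corrected energy is the same in 178, reversed in none and too close to call in 8; this pair is part of that count. If the pair is a new one of this class, no correction is applied: the difference in electronic energy is taken over in the zero-point-corrected energy, and eight times out of ten that misses by 0.3 kcal/mol or less; the lower member stays the lower in 178 of 186 pairs that can be ranked; one reaction energy alone shifts by 4.0 kcal/mol in the median, at least double the 0.1 kcal/mol of a difference; what is measured is the change of the kind of energy, not the error of the harmonic treatment. In this pair the difference changes by 0.5 kcal/mol, outside the rule's 0.3 kcal/mol; the ranking is the same both times: the 2-furyl member lies lower in electronic energy and in the zero-point-corrected energy.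

How often such an estimate holds was counted on some computed cases of the class; for further cases it may hold less often.

With the geometries unchanged, a better level, ωB97M-V/def2-TZVP, gives electronic reaction energies of -84.4 kcal/mol for the methyl member and -87.4 kcal/mol for the 2-furyl member.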